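This discussion concerns a single case. The forecaster could see the structures, the bonds that change, the level and the medium; it could not see any number from the calculation. The reaction as drawn is `C=C[N:8]=[N+:2]=[N-:4].CCC(=O)[C:6](C)=[CH2:5]>>C=C[N:8]1[N:2]=[N:4][C@@:6](C)(C(=O)CC)[CH2:5]1`. The step drawn here, read from left to right, is a 1,3-dipolar cycloaddition of an azide to an alkene. Here partner A is `C=C[N:8]=[N+:2]=[N-:4]`, which bears N2, N4 and N8, and partner B is `[CH2:5]=[C:6](C)C(=O)CC`, which bears C5 and C6.

Several features can be read directly from the drawing. N8 carries the vinyl group, N4 is the terminal nitrogen, and N2 stands between them. C5 is the methylene end of the alkene, and C6 carries a methyl group and the ketone carbonyl group. Two bonds form, N8-C5 and N4-C6, so a five-membered ring closes through N8, N2, N4, C6 and C5. C5-C6 and N8-N2 each drop to a single bond.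

The forecaster reasoned that the ketone would withdraw electron density from the alkene. It expected C5 to be the more electrophilic end of that alkene. The forecaster thought N8 would be the more nucleophilic terminus of the azide. It expected N8-C5 to be the shorter forming bond at the transition state. With a methyl group and the carbonyl group on C6 and a quaternary center in the making, N4-C6 should stay noticeably longer. The forecaster guessed a length for each of the two bonds. The forecaster judged that the vinyl group and the quaternary center would both impose a cost on the barrier. It assumed that azide additions to simple alkenes would not be fast, and it guessed a barrier height from that. The forecaster pictured the forming bonds still beyond their final lengths and the fragments already pyramidalizing. It concluded that the transition state would be central.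

In the calculation, the path has a single stage, and its saddle point has a single imaginary frequency of 363i cm-1. N8-C5 makes up 45% of the stretching of the two forming bonds in the imaginary mode, and N4-C6 makes up 55% of the stretching of the two forming bonds in the imaginary mode. At the saddle point the reacting atoms form a ring of five atoms, and the non-reacting carbonyl group on C6 is s-cis, its oxygen on the same side of its bond to C6 as the double bond C5-C6.

The optimised structure has an N8-C5 distance of 2.08 Å at the transition state. The forecast of 2.10 Å for N8-C5 came out 0.02 Å too long, which counts as a hit. At the other end of partner A, the saddle point has an N4-C6 distance of 2.26 Å. The forecast of 2.35 Å for N4-C6 came out 0.09 Å too long, which counts as a hit. The path ends with an N8-C5 distance of 1.46 Å at the product end of the path and an N4-C6 distance of 1.50 Å.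

Turning to how far the bonds have come, by bond order is meant the Wiberg bond order in the IAO basis, by charge the IAO charge, at B3LYP-D3(BJ)/def2-SVP. The forming bonds stand at a bond order of 0.36 for N8-C5 at the transition state and a bond order of 0.28 for N4-C6. Within the partners, the calculation has a bond order of 1.39 for N8-N2, a bond order of 2.13 for N2-N4 and a bond order of 1.49 for C5-C6. N8-C5 has covered 37% of the way to its product bond order, and N4-C6 has covered 30% of the way to its product bond order. The two forming bonds have made 33% of their change in bond order on average. The blind forecast that the transition state would be central does not hold: the saddle point is early. The partners carry a net charge of -0.01 e on partner A at the transition state and a net charge of 0.01 e on partner B at the transition state.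

The energetics come next. The level is ωB97M-V/def2-TZVP//B3LYP-D3(BJ)/def2-SVP in the gas phase and the energies are given in electronic energy with zero-point energy, unless something else is named; a barrier is counted from the separated molecules. The electronic distortion energy of partner A at B3LYP-D3(BJ)/def2-SVP in the gas phase, 19.2 kcal/mol, is larger than that of partner B, 7.4 kcal/mol. Against these costs stands an electronic interaction energy of -15.1 kcal/mol between the two distorted partners at the transition state at B3LYP-D3(BJ)/def2-SVP in the gas phase. The balance of the whole step is a reaction energy in electronic energy with zero-point energy between the separate, relaxed molecules of the two sides at ωB97M-V/def2-TZVP//B3LYP-D3(BJ)/def2-SVP in the gas phase that comes to -28.7 kcal/mol. Going from the gas phase to the SMD (solvation model based on density) continuum model of acetonitrile at B3LYP-D3(BJ)/def2-SVP, in electronic energy, moves the barrier, counted from the separated molecules, by 0.5 kcal/mol, which counts as about the same. For the height of the climb, the barrier in electronic energy with zero-point energy above the separated molecules in the gas phase, always with the saddle point and the minima on both sides as optimised at B3LYP-D3(BJ)/def2-SVP, comes to 12.5 kcal/mol at B3LYP-D3(BJ)/def2-SVP, 12.1 kcal/mol at B3LYP-D3(BJ)/6-31G(d), 21.8 kcal/mol at M06-2X/def2-TZVP, 16.0 kcal/mol at PBE0-D3(BJ)/def2-TZVP and 19.2 kcal/mol at ωB97M-V/def2-TZVP. The blind forecast of 19.0 kcal/mol for the barrier in electronic energy with zero-point energy above the separated molecules at ωB97M-V/def2-TZVP//B3LYP-D3(BJ)/def2-SVP in the gas phase came out 0.2 kcal/mol too low, which counts as a hit.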